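Student: Which bonds change when this acid meets this carbodiimide, and what can I say about the barrier of the step?

Tutor: Start with the groups on the reacting atoms, in the reaction as drawn: `CN=[C:4]=[N:5]c1ccccc1OC.C[C:9](=[O:3])[OH:6]>>C/N=[C:4](/[NH:5]c1ccccc1OC)[O:3][C:9](C)=[O:6]`. The carbodiimide is `CN=[C:4]=[N:5]c1ccccc1OC`. Its central carbon, C4, bears no hydrogen and has two double bonds, one to N5 and one to a nitrogen that carries a methyl group. N5 carries a phenyl ring, and the ring carbon next to the one bonded to N5 bears a methoxy group. The acid is `C[C:9](=[O:3])[OH:6]`. Its carbon C9 carries a methyl group, a double bond to O3 and a single bond to O6, and O6 holds the hydrogen H6. Neither molecule has a formal charge.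

The step drawn here, read from left to right, is an addition of a carboxylic acid to a carbodiimide over a ring of six, giving the O-acylisourea.

Now the atoms one by one. H6 is the hydrogen that changes partner: the O6-H6 bond breaks. O3 is the oxygen that reaches C4, and N5 is the nitrogen that takes up H6. On the carbodiimide side, N5-C4 drops to a single bond. On the acid side, O3-C9 drops to a single bond and C9-O6 rises to a double bond. New in the product `C/N=[C:4](/[NH:5]c1ccccc1OC)[O:3][C:9](C)=[O:6]` are the bonds N5-H6 and C4-O3: N5 now bears the former H6 beside its phenyl ring, and C4 now bears O3, which links it to C9.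

Both barriers are electronic energies in the gas phase, counted from the separated molecules, on geometries from B3LYP-D3(BJ)/def2-SVP. This step's barrier reads 5.1 kcal/mol at B3LYP-D3(BJ)/def2-SVP and 9.7 kcal/mol at B3LYP-D3(BJ)/def2-TZVP, a move by +4.6 kcal/mol. The moves of 53 steps computed alike in its class have the median +5.5 kcal/mol; the middle eight tenths reach from +5.0 kcal/mol to +6.2 kcal/mol: this step lies under the lower end of that span. What carries over to a next step computed alike is the barrier at B3LYP-D3(BJ)/def2-SVP plus the class's median, with an allowance of 0.7 kcal/mol, as an estimate of the barrier at B3LYP-D3(BJ)/def2-TZVP: for eight of ten or more of the counted steps the allowance was enough. Taken as it is, this step's barrier at B3LYP-D3(BJ)/def2-SVP misses the one at B3LYP-D3(BJ)/def2-TZVP by 4.6 kcal/mol; adding the median gives 10.6 kcal/mol and leaves 0.9 kcal/mol: outside the allowance. The 53 steps counted do not include this step.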